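How high is the barrier in `O=c1o[cH:3][cH:4][cH:9][cH:1]1.CC(=O)/[CH:5]=[CH:7]/Cl>>CC(=O)[C@@H:5]1[C@H:1]2C(=O)O[C@H:3]([CH:4]=[CH:9]2)[C@H:7]1Cl`, and what does its transition state look like?

Let us take it in the order a chemist would, with the structures alone. On seeing them, the forecaster thought that the ring would supply four carbons and the chlorinated ketone two, in a single transition state. The forecaster reasoned that the two ends of the ring would behave very differently. It mistook C3, as the neighbour of the ring oxygen, for the electron-rich end, which in this ring is C1. It reasoned, probably wrongly, that C1 would lose electron density to the ring carbonyl beside it; that group draws π density mainly from C9 and C3. On the alkene, the forecaster expected C7 to be the electrophilic site, as the carbon remote from the acetyl group. The forecaster concluded that C3 should pair with C7. The forecaster pictured C3-C7 as a short contact at the transition state and C1-C5 as a long one that lagged behind. It judged that a length could be named for each from this pairing.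

Two further questions remained for the forecaster. The forecaster reasoned that the ring would have to give up the delocalization of a cyclic conjugated lactone. It reasoned too that the reaction would lose translational and rotational entropy. Against that, the forecaster argued that the alkene would be doubly activated and that its chlorine would be small. After weighing these, the forecaster concluded with a single figure for the free-energy barrier. The forecaster expected a central transition state, neither especially reactant-like nor product-like, since one bond would be far along and the other barely begun.

Keep those thoughts in mind while we read the drawing again, because you can check this part yourself.

The step drawn here, read from left to right, is a Diels-Alder reaction of a 2-pyrone with an alkene.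

Partner A is `O=c1[cH:1][cH:9][cH:4][cH:3]o1`, which bears C1, C3, C4 and C9, and partner B is `CC(=O)/[CH:5]=[CH:7]/Cl`, which bears C5 and C7.

Partner A is a six-membered ring holding an oxygen and a carbonyl group. C3 is bonded to the ring oxygen, and C1 is bonded to the carbonyl carbon of the ring. On partner B, C5 carries the acetyl group and C7 carries the chlorine. Two bonds form, C1-C5 and C3-C7. C5-C7 drops to a single bond, and so do C1-C9 and C4-C3, while C9-C4 rises to a double bond. In the product, C1 and C3 stay joined through the ester group, which now spans the new ring as a bridge.

Now we can turn to the calculation, one bond at a time. Take the bond at the oxygen side of the ring. The optimised structure has C3-C7 at 2.06 Å at the transition state. The forecast of 2.05 Å for C3-C7 proved 0.01 Å too short, which counts as a hit.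

The carbonyl side of the ring comes next, where the same structure has C1-C5 at 2.32 Å. The forecast of 2.55 Å for C1-C5 proved 0.23 Å too long.

For scale, the finished bonds appear as C1-C5 at 1.57 Å at the product end of the path and C3-C7 at 1.54 Å.

Lengths are only one way of looking at a bond, so let us add a second. Charges are IAO charges and bond orders are Wiberg bond orders in the IAO basis, at B3LYP-D3(BJ)/def2-SVP. The two new bonds carry a C3-C7 bond order of 0.47 at the transition state and a C1-C5 bond order of 0.33. Inside partner A the calculation has a C9-C4 bond order of 1.50, a C1-C9 bond order of 1.36 and a C4-C3 bond order of 1.30. Partner B has a C5-C7 bond order of 1.36.

How far have the new bonds come? C3-C7 has made 48% of its change in bond order, and C1-C5 has made 35% of its change in bond order. On average the two forming bonds stand at 41% of their change in bond order. Along the path the bonds change in one stage. The blind forecast that the transition state would be central holds: the transition state is central.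

That leaves the energy, which is the part you asked about at the start. Energies are given in free energy (low modes after Grimme, 1 M) at ωB97M-V/def2-TZVP//B3LYP-D3(BJ)/def2-SVP in the gas phase and a barrier is counted from the separated molecules, unless something else is named. It helps to split the climb into what each molecule pays and what the pair receives. Partner A asks for 23.5 kcal/mol of electronic energy to distort partner A into its transition-state shape at B3LYP-D3(BJ)/def2-SVP in the gas phase. Partner B asks for 15.1 kcal/mol of electronic energy to distort partner B into its transition-state shape at B3LYP-D3(BJ)/def2-SVP in the gas phase. Against these stands an electronic interaction energy of -23.6 kcal/mol between the two distorted partners at the transition state at B3LYP-D3(BJ)/def2-SVP in the gas phase. The 23.5 kcal/mol of electronic energy to distort partner A, the 15.1 kcal/mol of electronic energy to distort partner B and the electronic interaction energy of -23.6 kcal/mol between them add up to the barrier of 15.0 kcal/mol in electronic energy above the separated molecules at B3LYP-D3(BJ)/def2-SVP in the gas phase.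

Across the whole step, from one side of the arrow to the other, the calculation arrives at a reaction energy of -12.1 kcal/mol between the separate, relaxed molecules of the two sides, in free energy (low modes after Grimme, 1 M) at ωB97M-V/def2-TZVP//B3LYP-D3(BJ)/def2-SVP in the gas phase.

The height you asked about is a barrier that comes to 32.9 kcal/mol above the separated molecules, in free energy (low modes after Grimme, 1 M) at ωB97M-V/def2-TZVP//B3LYP-D3(BJ)/def2-SVP in the gas phase. The blind forecast of 30.0 kcal/mol for the barrier in free energy (low modes after Grimme, 1 M) above the separated molecules at ωB97M-V/def2-TZVP//B3LYP-D3(BJ)/def2-SVP in the gas phase proved 2.9 kcal/mol too low.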